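`C/[N+:7]([CH2-:9])=[CH:6]/c1ccc([N+](=O)[O-])cc1.[CH:3]#[CH:4]>>C[N:7]1[CH2:9][CH:4]=[CH:3][C@@H:6]1c1ccc([N+](=O)[O-])cc1`

`C/[N+:7]([CH2-:9])=[CH:6]/c1ccccc1.[CH:3]#[CH:4]>>C[N:7]1[CH2:9][CH:4]=[CH:3][C@H:6]1c1ccccc1`

The pair shown is made of two reactions of a single class: from left to right as drawn, a 1,3-dipolar cycloaddition of an azomethine ylide to an alkyne each time.

Both reactions start from the same kind of pair and end in the same kind of ring. On the left-hand side of each stand two molecules: acetylene, with its carbons labelled C3 and C4, and an azomethine ylide, in which N7 carries a methyl group, a formal plus charge and a double bond to C6, while C9 is a methylene end with a formal minus charge. On the right-hand side of each stands one molecule, a five-membered ring running N7, C9, C4, C3, C6. The 4-nitrophenyl member and the phenyl member make the same changes. Two bonds form, C6-C3 and C9-C4. C3-C4, a triple bond on the left, is a double bond on the right. C6-N7 drops to a single bond. The formal charges on N7 and C9 are gone, and N7 is a neutral ring amine. The one group that differs is the group on C6: a 4-nitrophenyl group in the 4-nitrophenyl member and a phenyl group in the phenyl member. On each side of each reaction this group is bonded straight to C6, an atom whose bonds change. The nitro group is further off, at the para position of that benzene ring, and the phenyl member has a hydrogen at that position.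

The structures of reactants and products were optimised once, in the gas phase, and both media use them; a reaction energy is, for both members, the difference between the separate, relaxed molecules of the two sides, left-hand side subtracted from right-hand side; lower means more negative or less positive, and a lower member is named only where the two differ by more than 1.0 kcal/mol; only the medium changes; the reaction energies stay electronic and at B3LYP-D3(BJ)/def2-SVP. The reaction energies in the gas phase are -79.2 kcal/mol (the 4-nitrophenyl member) and -82.6 kcal/mol (the phenyl member), so that the phenyl member lies 3.4 kcal/mol lower. Taken in a conductor-like polarizable continuum model of acetonitrile, the reaction energy is -71.7 kcal/mol in the 4-nitrophenyl member's case and -77.5 kcal/mol in the phenyl member's: the phenyl member is lower in reaction energy by 5.8 kcal/mol. On paper, the phenyl member's reaction forwards and the 4-nitrophenyl member's backwards add up to an exchange, whose energy is the phenyl member's reaction energy less the 4-nitrophenyl member's. Between the gas phase and the conductor-like model of acetonitrile the shifts in reaction energy are +7.5 kcal/mol for the 4-nitrophenyl member, +5.1 kcal/mol for the phenyl member; the difference reads -3.4 kcal/mol in the gas phase and -5.8 kcal/mol in the conductor-like model of acetonitrile and so changes by 2.4 kcal/mol. Within the class (545 counted pairs from 374 reactions), this change of medium shifts a reaction energy by 4.2 kcal/mol and the difference within a pair by 0.8 kcal/mol, median sizes; in eight pairs out of ten the difference changes by at most 1.5 kcal/mol; 468 pairs can be ranked in the gas phase, and in the conductor-like model of acetonitrile the ranking is unchanged in 444, reversed in none and lost, as too close, in 24; this pair is part of that count. For a pair of the class that was not counted, take the difference as it stands in the gas phase and use that value in the conductor-like model of acetonitrile: eight pairs out of ten stay within 1.5 kcal/mol; in 444 of the 468 ranked pairs the lower member stays the same; the 0.8 kcal/mol of a difference compares with 4.2 kcal/mol for a reaction energy on its own: at least double; agreement between the two settings is counted; the accuracy of the continuum model is a separate matter. This pair: a change of 2.4 kcal/mol in the difference, outside the 1.5 kcal/mol that covers eight pairs in ten; and the phenyl member keeps the lower reaction energy from the gas phase to the conductor-like model of acetonitrile.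

How often such an estimate holds was counted on some computed cases of the class; for further cases it may hold less often.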